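Start with the groups on the reacting atoms, as drawn: `CC(=O)[C:8]#[N+:7][O-:6].COC[C:4](C(F)F)=[O:1]>>COC[C@:4]1(C(F)F)[O:6][N:7]=[C:8](C(C)=O)[O:1]1`. As drawn, from left to right, this step is a 1,3-dipolar cycloaddition of a nitrile oxide to a carbonyl group.

What sits at the reacting atoms of the left-hand molecule, `CC(=O)[C:8]#[N+:7][O-:6]`? C8 carries an acetyl group and is joined by a triple bond to N7, and N7 bears O6. The drawing puts a formal plus charge on N7 and a formal minus charge on O6. The carbonyl group of the acetyl substituent lies next to C8, and none of its bonds stands among those that change.

And the partner, `COC[C:4](=[O:1])C(F)F`? It is a ketone. Its carbonyl carbon C4 is double-bonded to O1 and carries a methoxymethyl group and a difluoromethyl group. C4 bears no hydrogen.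

Which bonds change between these atoms? Two bonds form: C8-O1 joins the acetyl-bearing carbon to the carbonyl oxygen, and O6-C4 joins the oxide oxygen to the carbonyl carbon. O1-C4 drops to a single bond. C8-N7, a triple bond on the left, stands as a double bond on the right. N7-O6 is drawn as a single bond on both sides, and the formal charges on N7 and O6 are absent from the product.

What is new in the product, `COC[C@:4]1(C(F)F)[O:6][N:7]=[C:8](C(C)=O)[O:1]1`? A ring, closed through C4, O6, N7, C8 and O1. C4 now bears both ring oxygens along with its methoxymethyl and difluoromethyl groups, and it is drawn with a defined configuration. C8 bears its acetyl group beside the ring double bond to N7.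

B3LYP-D3(BJ)/def2-SVP, gas phase, for energies, geometries and harmonic frequencies alike; in this class two molecules meet at the saddle point, and both barriers count from the separated molecules. Zero-point energy is what a molecule's vibrations keep at absolute zero; a barrier takes in its change from starting point to saddle point. The barrier goes from 6.0 kcal/mol in electronic energy to 6.9 kcal/mol with zero-point energy: by +0.9 kcal/mol. Four in five of 47 counted reactions of the class show a correction from +0.7 kcal/mol to +1.7 kcal/mol, median +1.0 kcal/mol. A margin of 0.7 kcal/mol around the electronic barrier plus 1.0 kcal/mol took in at least four in five of these reactions: keep it for a further reaction. 6.0 kcal/mol plus 1.0 kcal/mol makes 7.0 kcal/mol; computed: 6.9 kcal/mol; the gap, 0.1 kcal/mol, lies inside the margin.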